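How high is the barrier of this ring closure, and what margin do I keep when I carry its correction over to a further step of the same sort?

Let us start with the groups at the reacting atoms in `[H]/N=[C:9](\[C:6](N)=[CH2:4])[N:7](C)C>>[H]/N=[C:9]1\[C-:6](N)[CH2:4][N+:7]1(C)C`. C9 bears a double bond to an imine nitrogen with its hydrogen, a single bond to C6 and a single bond to N7. C6 carries an amino group and a double bond to C4, and C4 is a methylene end. N7 is an uncharged amine nitrogen with two methyl groups. The reactant is a single open chain. The class of this step gathers steps that start from one molecule, drawn from a public data set and recomputed at one level, in each of which, as here, a carbon-nitrogen bond forms and a carbon-carbon double bond becomes a single bond. In the steps of one class the same bonds change and the same ones share an atom; the members have at most 10 non-hydrogen atoms.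

Here N7-C4 forms, joining the nitrogen on C9 to the methylene end of the double bond on C6. C6-C4 drops to a single bond in the same step. The product `[H]/N=[C:9]1\[C-:6](N)[CH2:4][N+:7]1(C)C` holds a new ring of four atoms: N7, C4, C6 and C9. N7 now bears two methyl groups and a formal positive charge. C6 bears its amino group and a formal negative charge. C4 is a methylene group between N7 and C6, and C9 carries the imine group outside the ring.

Both barriers count from the minimum at the reactant end of the path, at B3LYP-D3(BJ)/def2-SVP, with geometries and harmonic frequencies of that level, as an ideal gas at 298.15 K and 1 atm; in this class one molecule passes through the saddle point. Zero-point energy, thermal enthalpy and entropy all change on the way up; the first two changes, and minus the temperature times the third, make the electronic barrier a free energy of activation. This step has an electronic barrier of 65.1 kcal/mol; in free energy it stands at 63.9 kcal/mol: a correction of -1.2 kcal/mol. Four in five of 77 counted steps of the class show a correction from -2.6 kcal/mol to 0.0 kcal/mol, median -1.3 kcal/mol; this step's correction lies inside that range. With only the electronic barrier of a further step in hand: take off 1.3 kcal/mol, keep 1.3 kcal/mol as margin; at least four of five counted steps lay inside. Checked on this step itself: 63.8 kcal/mol from the rule, 63.9 kcal/mol from the calculation, a distance of 0.1 kcal/mol, inside the margin.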